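`C[CH:3]=[N+:5]=[N-:6].CC[C:1](C)=[S:2]`

The ring in which the bonds change holds five atoms, C3, N5, N6, C1 and S2, in the reaction `C[CH:3]=[N+:5]=[N-:6].CC[C:1](C)=[S:2]>>CC[C@:1]1(C)[N:6]=[N:5][C@H:3](C)[S:2]1`. The step drawn here, read from left to right, is a 1,3-dipolar cycloaddition of a diazo compound to a thiocarbonyl group.

On the left, C3 carries a methyl group and a hydrogen and is joined to N5, and N6 stands at the end of that chain. C1 carries a methyl group and an ethyl group and is double-bonded to S2. C3-S2 is a new bond, and N6-C1 is a new bond. S2-C1 drops to a single bond, and C3-N5 drops to a single bond. N5-N6 is drawn double on both sides of the arrow.

How high is the saddle point between these two molecules and the ring? What follows is electronic energy at ωB97M-V/def2-TZVP on geometries from B3LYP-D3(BJ)/def2-SVP in the gas phase wherever nothing else is named, with each barrier counted from the separated molecules. The calculation gives a barrier of 2.2 kcal/mol in electronic energy above the separated molecules at ωB97M-V/def2-TZVP//B3LYP-D3(BJ)/def2-SVP in the gas phase.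

What happens to that number as the bare electronic energy gives way to other kinds of energy? The first correction brings a barrier of 3.6 kcal/mol in electronic energy with zero-point energy above the separated molecules at ωB97M-V/def2-TZVP//B3LYP-D3(BJ)/def2-SVP in the gas phase. The enthalpy of activation is the enthalpy of the saddle point minus that of the starting point, at constant pressure and a given temperature. Next in line stands a barrier of 2.9 kcal/mol in enthalpy above the separated molecules at ωB97M-V/def2-TZVP//B3LYP-D3(BJ)/def2-SVP in the gas phase.

Where does the free energy place the same saddle point? The harmonic treatment brings a barrier of 16.7 kcal/mol in free energy (harmonic, 1 atm) above the separated molecules at ωB97M-V/def2-TZVP//B3LYP-D3(BJ)/def2-SVP in the gas phase. Handling the low modes differently brings a barrier of 16.8 kcal/mol in free energy (low modes after Grimme, 1 atm) above the separated molecules at ωB97M-V/def2-TZVP//B3LYP-D3(BJ)/def2-SVP in the gas phase.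

And the standard state? A change of standard state brings a barrier of 14.8 kcal/mol in free energy (harmonic, 1 M) above the separated molecules at ωB97M-V/def2-TZVP//B3LYP-D3(BJ)/def2-SVP in the gas phase. Applied to the other treatment of the low modes, that change brings a barrier of 14.9 kcal/mol in free energy (low modes after Grimme, 1 M) above the separated molecules at ωB97M-V/def2-TZVP//B3LYP-D3(BJ)/def2-SVP in the gas phase.

From where is the climb counted? The two molecules can meet in a complex, and that minimum at the reactant end of the path is a starting point of its own. Counting from it, the calculation arrives at a barrier of 6.8 kcal/mol in electronic energy above the complex of the two partners at ωB97M-V/def2-TZVP//B3LYP-D3(BJ)/def2-SVP in the gas phase. Beside it stands a barrier of 9.3 kcal/mol in free energy (low modes after Grimme, 1 atm) above the complex of the two partners at ωB97M-V/def2-TZVP//B3LYP-D3(BJ)/def2-SVP in the gas phase.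

How far apart do the two starting points lie? Counted from the complex of the two partners the barrier in electronic energy at B3LYP-D3(BJ)/def2-SVP in the gas phase is 6.8 kcal/mol higher than counted from the separated molecules. Keep basis-set superposition in mind: with a double-zeta basis, partners that sit close use each other's basis functions, so the complex and the saddle point both come out a few kcal/mol too low relative to the separated molecules.

Where does the step lead? The ring closes with a -34.5 kcal/mol reaction energy in electronic energy between the minima at the two ends of the path at ωB97M-V/def2-TZVP//B3LYP-D3(BJ)/def2-SVP in the gas phase. The path also shows a -26.7 kcal/mol reaction energy in electronic energy between the minima at the two ends of the path at B3LYP-D3(BJ)/def2-SVP in the gas phase.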